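Two bonds have to be made in `C/[N+:7]([O-:2])=[CH:3]/c1ccc(F)cc1.C/[CH:8]=[CH:1]\C=O>>C[N:7]1[O:2][C@@H:8](C)[C@@H:1](C=O)[C@H:3]1c1ccc(F)cc1`: C3-C1 and O2-C8. C3-N7 drops to a single bond, and C1-C8 drops to a single bond. As drawn, from left to right, this step is a 1,3-dipolar cycloaddition of a nitrone to an alkene.

The nitrone `C/[N+:7]([O-:2])=[CH:3]/c1ccc(F)cc1` carries a methyl group on N7, a formal positive charge on N7, a formal negative charge on O2 and a fluorophenyl ring on C3. The alkene `C/[CH:8]=[CH:1]\C=O` carries a methyl group on C8 and a formyl group on C1. C3 bonds to C1, and O2 bonds to C8. Read round the drawn product `C[N:7]1[O:2][C@@H:8](C)[C@@H:1](C=O)[C@H:3]1c1ccc(F)cc1`, the ring runs N7, O2, C8, C1, C3 and back to N7, so it holds five atoms, with a methyl group on N7, a methyl group on C8, the formyl group on C1 and the fluorophenyl ring on C3. The formal charges on N7 and O2 are gone in that drawing. At the transition state the reacting atoms form a ring of five atoms; the shape is exo, with the formyl group as the reference group, and s-trans with respect to the carbonyl group on C1.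

For the numbers along the path, the level is B3LYP-D3(BJ)/def2-SVP in the gas phase, the energies are given in electronic energy and a barrier is counted from the complex of the two partners, unless something else is named. For the bonds, charges are IAO charges and bond orders are Wiberg bond orders in the IAO basis. The atoms to watch are C3 with C1 and O2 with C8: 23% into the stretch of the path in which the bonds change, the electronic energy at B3LYP-D3(BJ)/def2-SVP in the gas phase stands at 8.9 kcal/mol above the complex of the two partners; C3-C1 is 2.65 Å long (bond order 0.07), O2-C8 is 2.28 Å long (0.14).

Where on the path does the transition state lie? The transition state lies at 57% of the stretch of the path in which the bonds change. How high does it stand? The calculation gives a barrier that comes to 16.9 kcal/mol in electronic energy above the complex of the two partners at B3LYP-D3(BJ)/def2-SVP in the gas phase. Beside it stands a barrier that comes to 18.0 kcal/mol in electronic energy above the complex of the two partners at ωB97M-V/def2-TZVP//B3LYP-D3(BJ)/def2-SVP in the gas phase. How far have the two forming bonds come at the transition state? Early or late is judged here by the bond orders: on average the two forming bonds have come 45% of their way at the transition state (early under 40%, late over 60%), which makes it central; the place on the way, in per cent of the stretch, is a second measure. The path runs in one stage.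

Then the same two atom pairs, C3 with C1 and O2 with C8, come back into view: 96% into the stretch of the path in which the bonds change, the electronic energy at B3LYP-D3(BJ)/def2-SVP in the gas phase stands at 2.7 kcal/mol below the complex of the two partners; C3-C1 is 1.74 Å long (bond order 0.83), O2-C8 is 1.51 Å long (0.87). The point at 96% of that stretch is not the path's end: its energy stands 6.4 kcal/mol above the minimum at the product end of the path. The path as a whole comes to a reaction energy of -9.1 kcal/mol in electronic energy between the minima at the two ends of the path at B3LYP-D3(BJ)/def2-SVP in the gas phase. This step's reaction energy is better taken from ωB97M-V/def2-TZVP, which on the same geometries gives -18.6 kcal/mol.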